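`Cl[C:6]#[N+:1][O-:2].CC[C:5](C)=[CH2:7]>>CC[C@:5]1(C)[C:6](Cl)=[N:1][O:2][CH2:7]1`

`Br[C:6]#[N+:1][O-:2].CC[C:5](C)=[CH2:7]>>CC[C@@:5]1(C)[C:6](Br)=[N:1][O:2][CH2:7]1`

As drawn, from left to right, either reaction is a 1,3-dipolar cycloaddition of a nitrile oxide to an alkene.

The single change between the two structures is the halogen on C6: chlorine in the chloro member, bromine in the bromo member. In each member, one molecule is a nitrile oxide built from the atoms C6, N1 and O2, with a triple bond C6-N1, a positive formal charge on N1 and a negative formal charge on O2. The partner is the same alkene in both: C5 carries a methyl and an ethyl group and is double-bonded to the methylene end C7. In both reactions two bonds form, C6-C5 and O2-C7, and no bond breaks as drawn. C5-C7 drops to a single bond, and C6-N1 is drawn as a double bond in the products. The halogen stands on a reacting atom: C6 gains the new bond to C5. Each product is a neutral five-membered ring of C5, C6, N1, O2 and C7, with the halogen on C6 and the methyl and ethyl groups on C5.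

Both members' barriers are counted from the separated molecules; one set of geometries, from B3LYP-D3(BJ)/def2-SVP, serves both levels; all barriers here are electronic energies in the gas phase; gaps of 1.0 kcal/mol or less are left uncalled.

The chloro member's barrier stands at 6.2 kcal/mol and the bromo member's at 7.7 kcal/mol at B3LYP-D3(BJ)/def2-SVP: the chloro member has the lower one, by 1.5 kcal/mol.

At ωB97M-V/def2-TZVP the calculation gives 11.8 kcal/mol for the chloro member and 13.0 kcal/mol for the bromo member, a gap of 1.2 kcal/mol with the chloro member as the lower.

Between B3LYP-D3(BJ)/def2-SVP and ωB97M-V/def2-TZVP the two barriers move by +5.6 kcal/mol (the chloro member) and +5.3 kcal/mol (the bromo member); with its sign, as the bromo member's barrier less the chloro member's, the gap reads +1.5 kcal/mol and then +1.2 kcal/mol: a move of 0.3 kcal/mol.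

With 781 pairs of 884 reactions of this class counted, the median size of a barrier's move is 4.8 kcal/mol, that of a gap's move 0.3 kcal/mol; 0.6 kcal/mol or less holds for eight of ten gaps; of the 445 pairs whose gap is called at B3LYP-D3(BJ)/def2-SVP, the order is kept at ωB97M-V/def2-TZVP by 409, turned round by none and too close to call for 36; the count holds this pair too.

With a further pair of the class in view, carry the gap over from B3LYP-D3(BJ)/def2-SVP to ωB97M-V/def2-TZVP unchanged and allow 0.6 kcal/mol, which covers eight cases of ten; the barriers themselves move at least twice as far: 4.8 kcal/mol in the median against 0.3 kcal/mol; these numbers are on the change of level alone, not on how true either level is.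

Here the gap moves by 0.3 kcal/mol and so lies within the 0.6 kcal/mol that eight of ten keep; the chloro member has the lower barrier at B3LYP-D3(BJ)/def2-SVP and at ωB97M-V/def2-TZVP alike: the order holds.

How often such an estimate holds was counted on some computed cases of the class; for further cases it may hold less often.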